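`C[C:7]1=[N+:8]([O-:1])CCC1.C[C:3]([N+](=O)[O-])=[CH2:5]>>C[C@:7]12CCC[N:8]1[O:1][C@@:3](C)([N+](=O)[O-])[CH2:5]2`

`C[C:7]1=[N+:8]([O-:1])CCC1.C[C:3](C=O)=[CH2:5]>>C[C@@:7]12CCC[N:8]1[O:1][C@:3](C)(C=O)[CH2:5]2`

One class holds both reactions shown: taken from left to right as drawn, either one is a 1,3-dipolar cycloaddition of a nitrone to an alkene. The single change between the two structures is the group on C3 of the alkene: a nitro group in the nitro member, a formyl group in the formyl member. On the left-hand side of each reaction stand two molecules. One is the nitrone, identical in both members: a five-membered ring of C7, N8 and three methylene carbons, with a methyl group on C7, a double bond C7-N8, and O1 on N8, where N8 bears a positive and O1 a negative formal charge. The other is the alkene, whose methylene end is C5 and whose C3 bears a methyl group and the varied group. On the right-hand side stands one molecule, in which two five-membered rings share C7-N8. The new ring runs through C7, N8, O1, C3 and C5. Two bonds are present there that the left-hand side lacks: C7-C5 and O1-C3. No bond between labelled atoms is gone: C7-N8 drops to a single bond, C5-C3 drops to a single bond, and the formal charges on N8 and O1 are absent. The varied group sits directly on C3 on each side, an atom whose bonds change; on the right-hand side, C3 carries it beside O1, C5 and the methyl group.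

Lower means more negative or less positive, and a lower member is named only where the two differ by more than 1.0 kcal/mol; the level B3LYP-D3(BJ)/def2-SVP and electronic energy are common to the four reaction energies; either member's reaction energy is a difference between the separate, relaxed molecules of the two sides: right-hand side less left-hand side; reactants and products keep their gas-phase structures, and the solvent model is applied to these in a single-point calculation. In the gas phase, -29.8 kcal/mol is computed as the reaction energy of the nitro member, -21.9 kcal/mol as that of the formyl member; the nitro member's reaction energy is the lower of the two, by 7.9 kcal/mol. In a conductor-like polarizable continuum model of acetonitrile the nitro member shows a reaction energy of -25.0 kcal/mol, the formyl member one of -16.8 kcal/mol: the nitro member is lower in reaction energy by 8.2 kcal/mol. On paper, the formyl member's reaction forwards and the nitro member's backwards add up to an exchange, whose energy is the formyl member's reaction energy less the nitro member's. The step from the gas phase to the conductor-like model of acetonitrile changes the reaction energy of the nitro member by +4.8 kcal/mol and that of the formyl member by +5.1 kcal/mol; the difference was +7.9 kcal/mol and becomes +8.2 kcal/mol: a change of 0.3 kcal/mol. From 353 reactions of this class 286 pairs were formed and counted: this change of medium shifts a reaction energy by 3.9 kcal/mol and the difference within a pair by 0.7 kcal/mol, median sizes; in eight pairs out of ten the difference changes by at most 1.4 kcal/mol; a lower member can be named in the gas phase in 195 pairs: in the conductor-like model of acetonitrile the same member is lower in 161, the other in none, and the call is too close in 34; this pair was itself counted. For one more pair from the class, carry the difference in the gas phase over unchanged; eight times out of ten the difference in the conductor-like model of acetonitrile lies within 1.4 kcal/mol of that; of the 195 ranked pairs the ranking survives in 161; for a single reaction energy the median shift is 3.9 kcal/mol, two times the difference's 0.7 kcal/mol or more; whether the continuum model is right in itself, these counts do not say. In this pair the difference changes by 0.3 kcal/mol, within the rule's 1.4 kcal/mol; the ranking is the same both times: the nitro member lies lower in the gas phase and in the conductor-like model of acetonitrile.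

How often such an estimate holds was counted on some computed cases of the class; for further cases it may hold less often.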